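Look at the bonds that have to change in `C[C:3](C)=[N+:1](c1ccccc1Cl)[BH3-:4]>>C[CH:3](C)[N:1](c1ccccc1Cl)[BH2:4]`: H4-C3 forms and B4-H4 breaks. As drawn, from left to right, this step is a hydride shift from boron to carbon in the Lewis adduct of a borane and an imine. The step starts from the Lewis adduct of the borane and the imine, and the B-N bond stays; this calculation treats that adduct alone, in the gas phase.

Read the two sides as drawn. On the left, C3 carries two methyl groups and is double-bonded to N1. N1 carries the chlorophenyl ring and B4, and the formal charges stand plus on N1 and minus on B4. B4 holds three hydrogens, H4 among them. On the right, the former H4 is bonded to C3, B4 keeps two hydrogens, and both formal charges are gone. C3-N1 drops to a single bond. Notice that B4 and C3 are both bonded to N1, so H4 travels between two atoms that share a neighbour.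

How high is the barrier for that transfer of H4? And how far does the number differ from level to level? Those are the open questions. The saddle point and the minima on both sides were optimised at B3LYP-D3(BJ)/def2-SVP in gas phase, and every other level you meet below is a single point on those geometries. One convention comes in here: the level is B3LYP-D3(BJ)/def2-SVP in the gas phase and the energies are given in electronic energy, unless something else is named; a barrier is counted from the reactant at its lowest located minimum.

What does each change of level do to the barrier? Take the other levels one at a time, and watch the shift alone for now. In electronic energy in the gas phase, the change from B3LYP-D3(BJ)/def2-SVP to B3LYP/6-31G(d)//B3LYP-D3(BJ)/def2-SVP moves the barrier, counted from the reactant at its lowest located minimum, by 0.5 kcal/mol, which counts as about the same. Next comes the second level on that basis set: in electronic energy in the gas phase, the change from B3LYP-D3(BJ)/def2-SVP to B3LYP-D3(BJ)/6-31G(d)//B3LYP-D3(BJ)/def2-SVP moves the barrier, counted from the reactant at its lowest located minimum, by 0.2 kcal/mol, which counts as about the same. And with the other basis set? In electronic energy in the gas phase, the change from B3LYP-D3(BJ)/def2-SVP to B3LYP-D3(BJ)/def2-TZVP//B3LYP-D3(BJ)/def2-SVP moves the barrier, counted from the reactant at its lowest located minimum, by 0.4 kcal/mol, which counts as about the same.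

Now you are ready for the barriers themselves, taken in the same order behind the geometry's own level. The barrier in electronic energy above the reactant at its lowest located minimum in the gas phase, always with the saddle point and the minima on both sides as optimised at B3LYP-D3(BJ)/def2-SVP, comes to 25.1 kcal/mol at B3LYP-D3(BJ)/def2-SVP, 25.6 kcal/mol at B3LYP/6-31G(d), 25.3 kcal/mol at B3LYP-D3(BJ)/6-31G(d) and 25.5 kcal/mol at B3LYP-D3(BJ)/def2-TZVP.

Now turn to the two ends of the path. How does the product side stand against the reactant side? For the level of the geometry, the calculation has a -23.5 kcal/mol reaction energy in electronic energy between the separate, relaxed molecules of the two sides at B3LYP-D3(BJ)/def2-SVP in the gas phase. The first single point brings a -23.1 kcal/mol reaction energy in electronic energy between the separate, relaxed molecules of the two sides at B3LYP/6-31G(d)//B3LYP-D3(BJ)/def2-SVP in the gas phase. The second brings a -23.2 kcal/mol reaction energy in electronic energy between the separate, relaxed molecules of the two sides at B3LYP-D3(BJ)/6-31G(d)//B3LYP-D3(BJ)/def2-SVP in the gas phase. The third brings a -22.0 kcal/mol reaction energy in electronic energy between the separate, relaxed molecules of the two sides at B3LYP-D3(BJ)/def2-TZVP//B3LYP-D3(BJ)/def2-SVP in the gas phase.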